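`C[N+:1](C)([C@@H:5](c1ccccc1F)[CH:7]=[CH2:9])[O-:8]`

Single change: the group on C5. One member carries 2-fluorophenyl there, a benzene ring with a fluorine on the carbon next to the point of attachment; the other carries ethyl, and the rest of the molecule is identical.

The 2-fluorophenyl reaction as drawn: `C[N+:1](C)([C@@H:5](c1ccccc1F)[CH:7]=[CH2:9])[O-:8]>>C[N:1](C)[O:8][CH2:9]/[CH:7]=[CH:5]/c1ccccc1F`. The ethyl one: `CC[C@H:5]([CH:7]=[CH2:9])[N+:1](C)(C)[O-:8]>>CC/[CH:5]=[CH:7]/[CH2:9][O:8][N:1](C)C`.

Reading the drawings: N1 holds two methyl groups, a formal positive charge and the oxygen O8, which has a formal negative charge. C5 is bonded to N1 and to the alkene carbon C7, and C9 is the terminal methylene. Across the step, C9-O8 forms and C5-N1 breaks. C7-C5 rises to a double bond and C9-C7 drops to a single bond. Nitrogen and oxygen stay bonded to each other, and the drawn product carries no formal charges. The changed group sits directly on C5, an atom that loses a bond to N1. C7 stands between C5 and C9, the atom that gains the bond to O8.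

Open questions. What does the swap do to the barrier? What happens at the transition state to C5-N1, and to C9-O8? And where does the step end?

Convention for these notes: unless something else is named, an energy here is an electronic energy at ωB97M-V/def2-TZVP on geometries from B3LYP-D3(BJ)/def2-SVP in the gas phase and a barrier is counted from the reactant at its lowest located minimum. Now the swap on C5: going from the ethyl member to the 2-fluorophenyl member lowers the barrier in electronic energy above the reactant at its lowest located minimum at ωB97M-V/def2-TZVP//B3LYP-D3(BJ)/def2-SVP in the gas phase by 5.4 kcal/mol, from 21.1 kcal/mol to 15.7 kcal/mol. Next to it in my notes goes a second pair of barriers: the barrier in electronic energy above the reactant at its lowest located minimum at B3LYP-D3(BJ)/def2-SVP in the gas phase for the 2-fluorophenyl member, 6.3 kcal/mol, is lower than that for the ethyl member, 10.6 kcal/mol.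

On to the transition states, one bond at a time. The group stands on C5. The bond to ask about next is C5-N1. In the optimised structures, C5-N1 at the transition state of the ethyl member, 2.13 Å, is longer than that bond at the transition state of the 2-fluorophenyl member, 2.00 Å. At the other end of the chain, where O8 meets C9, C9-O8 at the transition state of the 2-fluorophenyl member, 2.65 Å, is longer than that bond at the transition state of the ethyl member, 2.26 Å.

Lengths leave the bond orders open. Bond orders are Wiberg bond orders in the IAO basis, at B3LYP-D3(BJ)/def2-SVP. How far have the two bonds come in each member? The mean share of their change in bond order that the two forming and breaking bonds have made at the transition state of the 2-fluorophenyl member, 25%, is smaller than that at the transition state of the ethyl member, 42%. And which of the two has come further? At the transition state of the ethyl member, C5-N1 is further along than C9-O8, and at the transition state of the 2-fluorophenyl member, C5-N1 is further along than C9-O8. How evenly do they change? The synchronicity at the transition state of the 2-fluorophenyl member, 0.36, is smaller than that at the transition state of the ethyl member, 0.64.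

Placing the two saddle points on the path: the transition state of the ethyl member is central, and the transition state of the 2-fluorophenyl member is early.

Where the step ends: the reaction energy in electronic energy between the reactant and the product, each at its lowest located minimum at ωB97M-V/def2-TZVP//B3LYP-D3(BJ)/def2-SVP in the gas phase for the ethyl member, -13.0 kcal/mol, and that for the 2-fluorophenyl member, -13.4 kcal/mol, are about the same.

Does the barrier go along with the C5-N1 distance at the transition state?

In this pair the lower barrier in electronic energy above the reactant at its lowest located minimum at ωB97M-V/def2-TZVP//B3LYP-D3(BJ)/def2-SVP in the gas phase goes with the shorter C5-N1 distance at the transition state.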